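Start with what hangs on the ring. The starting material, `COC(=O)OC1=C[C@H](C)S(=O)(=O)C1`, is a five-membered ring of four carbons and one sulfur; with labels it reads `COC(=O)O[C:7]1=[CH:9][C@H:4](C)[S:1](=O)(=O)[CH2:5]1`. S1 carries two oxygens as a sulfone and has a carbon neighbour on each side, C4 and C5. C4 is a stereocentre as drawn: it bears a methyl group and one hydrogen, and it is bonded to S1 and to C9. C5 is a plain methylene, bonded to S1 and to C7. C7 and C9 are the two ends of the ring double bond. C7 bears the oxygen of a methyl carbonate group, and C9 bears one hydrogen. So the methyl group sits on the saturated ring carbon C4, next to sulfur, and the carbonate sits on the double-bond carbon C7, next to the methylene.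

The reaction as drawn is `COC(=O)O[C:7]1=[CH:9][C@H:4](C)[S:1](=O)(=O)[CH2:5]1>>COC(=O)O[C:7](/[CH:9]=[CH:4]/C)=[CH2:5].O=[S:1]=O`. C4-S1 and C5-S1 both break, and S1 leaves with its two oxygens as sulfur dioxide, `O=S=O`. C4-C9 rises to a double bond, C7-C5 rises to a double bond, and C9-C7 drops to a single bond. The four carbons stay joined as an open chain, in the order C5, C7, C9, C4.

The organic product, `[CH2:5]=[C:7](/[CH:9]=[CH:4]/C)OC(=O)OC`, is a diene. C5 ends up as a terminal methylene. C7 keeps the methyl carbonate group, which now stands on an inner carbon of the diene. C9 keeps its hydrogen. C4 keeps its hydrogen and the methyl group, which now stands at the far end of the chain, and it is no longer a stereocentre. The double bond between C4 and C9 is drawn in the (E) form.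

As drawn, this reaction is a cheletropic loss of sulfur dioxide from a 3-sulfolene to a diene; a card of that class is counted over 36 such reactions that we have computed ourselves, each with a path that joins its two ends; all of them are computed here along the path that forms the new stereogenic double bond in the (E) form, start from a 3-sulfolene with groups at position 2 or 5 and at position 3 or 4, and vary in the group on a double-bond carbon of 3-sulfolene, with a fixed methyl group on the saturated ring carbon on the far side of the double bond. A barrier counts from the minimum at the reactant end of the path; all energies are electronic, at ωB97M-V/def2-TZVP//B3LYP-D3(BJ)/def2-SVP in the gas phase. The card's median barrier is 32.4 kcal/mol, and eight of ten of its barriers lie between 31.3 kcal/mol and 33.3 kcal/mol. The card's test on itself: each member is left out in turn and given the median of the others; the mean absolute error is 0.7 kcal/mol, and 97% of the estimates lie within two kcal/mol. The card's estimate for this reaction, made without it, comes to 32.5 kcal/mol. The barrier from the calculation itself is 32.3 kcal/mol. Among the card's barriers this one lies inside the span that holds eight of ten. The estimate is 0.2 kcal/mol too high; this miss is smaller than the card's mean error, 0.7 kcal/mol. At the saddle point, for C4-S1 eight of ten of the card's reactions have 2.42 Å to 2.48 Å, the card estimates 2.46 Å, and the calculation gives 2.45 Å; for C5-S1 eight of ten of the card's reactions have 2.10 Å to 2.20 Å, the card estimates 2.14 Å, and the calculation gives 2.16 Å. By how far its bonds have changed, this is a central transition state.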